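Start with the groups on the reacting atoms, as the drawing has them: `O=[N+]([O-])c1ccc[c:1](-[c:9]2[n:4][o:5][c:3](=O)[o:2]2)c1>>O=[C:3]=[O:5].O=[N+]([O-])c1ccc[c:1]([N:4]=[C:9]=[O:2])c1`. The step drawn here, read from left to right, is a loss of carbon dioxide from a dioxazolone to an isocyanate (the Lossen type). What stands on the left? One molecule, built on a five-membered ring of C9, N4, O5, C3 and O2. C3 carries a carbonyl oxygen outside the ring. C9 carries a benzene ring, joined through C1. The ring holds one nitrogen-oxygen bond, N4-O5, and N4 carries no substituent. No hydrogen stands on any atom of that five-membered ring. The benzene ring bears a nitro group meta to C1: one ring carbon lies between C1 and the carbon that holds the nitro group. What stands on the right? Two molecules. One is carbon dioxide, made up of C3, O5 and the carbonyl oxygen of C3. The other is the isocyanate, where the benzene ring with its nitro group is bonded through C1 to N4, and N4, C9 and O2 make up the isocyanate chain. Which bond is new on the product side? C1-N4 forms. Which bonds are gone? C1-C9 breaks, N4-O5 breaks and C3-O2 breaks. And the two ring oxygens? Each ends with one partner: C9-O2 rises to a double bond, and O5-C3 rises to a double bond. Each reaction energy is the difference between the separate, relaxed molecules of the two sides: what the product side has, less what the reactant side has; the class is one in which one molecule becomes two; the geometries, the harmonic frequencies and the energies all come from one level, B3LYP-D3(BJ)/def2-SVP in the gas phase. The electronic reaction energy of this step, -42.4 kcal/mol, becomes -45.0 kcal/mol with zero-point energy: the correction amounts to -2.6 kcal/mol. Every vibration keeps some energy even at absolute zero, its zero-point energy; one molecule ends as two, so some vibrations have turned into free motion, and the product side holds less zero-point energy. Whatever the class, over 8,144 computed steps in which one molecule becomes two, the largest with 24 non-hydrogen atoms, around a median of -3.8 kcal/mol, four in five of the corrections lie from -5.0 kcal/mol to -2.4 kcal/mol; for any such step of a class not counted here: take 3.8 kcal/mol off its electronic reaction energy; margin 1.4 kcal/mol. For the 256 steps counted in this class alone the correction has a median of -2.6 kcal/mol and spans -2.8 kcal/mol to -2.5 kcal/mol in four cases of five; this step's own correction lies inside that range. Knowing the class sharpens the estimate: take 2.6 kcal/mol off the electronic reaction energy of a further step to reach the one with zero-point energy, margin 0.2 kcal/mol, that range's farthest reach from its median; both margins are on the correction between the two kinds of energy, neither on the level's own error. Worked on this step, the rule by the count of molecules gives -46.2 kcal/mol; computed: -45.0 kcal/mol; 1.2 kcal/mol apart, inside the count's margin of 1.4 kcal/mol. With the class's median, -42.4 kcal/mol less 2.6 kcal/mol, the estimate for this step, -45.0 kcal/mol, meets the computed value to the tenth; on this step the class's rule is the closer of the two.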